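`[CH:9]#[N+:7][CH2-:6].C=CC[CH:2]=[CH2:3]>>C=CC[C@@H:2]1[CH2:6][N:7]=[CH:9][CH2:3]1`

`[CH:9]#[N+:7][CH2-:6].N#CC[CH:2]=[CH2:3]>>N#CC[C@@H:2]1[CH2:6][N:7]=[CH:9][CH2:3]1`

Each of the two reactions drawn here, read from left to right, is a 1,3-dipolar cycloaddition of a nitrile ylide to an alkene.

Both reactions share one partner, the nitrile ylide, in which N7 carries the formal positive charge and stands between the terminal carbon C9 and the methylene end C6, which carries the formal negative charge. Both alkenes also share a reacting unit, a terminal double bond between C2 and the methylene carbon C3. In each reaction two bonds form, C9-C3 and C6-C2, and no bond breaks as drawn. C3-C2 drops to a single bond, and the triple bond of the ylide is drawn as a double bond in the product. The one group that is changed sits directly on C2, an atom that gains a bond: an allyl group in the allyl member, drawn first, and a cyanomethyl group in the cyanomethyl member. Each product is a five-membered ring holding one nitrogen and a carbon-nitrogen double bond. The changed group stands on this ring as a substituent, intact.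

Both kinds of energy are computed on one set of geometries, optimised at B3LYP-D3(BJ)/def2-SVP, with the harmonic frequencies from there; both members' barriers are counted from the separated molecules; at 1.0 kcal/mol or less a gap counts as too close to call; every barrier below is computed at B3LYP-D3(BJ)/def2-SVP in the gas phase; the zero-point-corrected energy is the electronic energy plus the zero-point energy of the harmonic vibrations.

In electronic energy the barrier is 5.3 kcal/mol for the allyl member and 3.2 kcal/mol for the cyanomethyl member; between the two lies a gap of 2.1 kcal/mol, the cyanomethyl member being the lower.

The allyl member's barrier stands at 6.8 kcal/mol and the cyanomethyl member's at 4.7 kcal/mol in the zero-point-corrected energy; the cyanomethyl member's is the lower by 2.1 kcal/mol.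

From electronic energy to the zero-point-corrected energy the allyl member's barrier moves by +1.5 kcal/mol and the cyanomethyl member's by +1.5 kcal/mol: taken as the cyanomethyl member's barrier less the allyl member's, the gap is -2.1 kcal/mol before the change and after, the same to the tenth.

For the 84 pairs counted in this class, which 96 reactions make up, barriers move by 1.3 kcal/mol in the median, gaps by 0.1 kcal/mol, each taken without its sign; in eight of ten pairs the gap moves by 0.3 kcal/mol at most; where the gap is called in electronic energy, in 57 pairs, the order holds in the zero-point-corrected energy in 56, turns in none and is too close to call in 1; this pair is among those counted.

For a further pair of this class, the gap in electronic energy stands for the gap in the zero-point-corrected energy, give or take 0.3 kcal/mol in eight cases of ten; the barriers themselves move at least twice as far: 1.3 kcal/mol in the median against 0.1 kcal/mol; none of these numbers says how accurate the harmonic treatment is.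

Worked on this pair: a move of 0.0 kcal/mol, within the allowance of 0.3 kcal/mol; the cyanomethyl member has the lower barrier in electronic energy and in the zero-point-corrected energy alike: the order holds.

How often such an estimate holds was counted on some computed cases of the class; for further cases it may hold less often.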